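The diene `[CH2:7]=[CH:9]/[CH:2]=[CH:6]/Cl` carries a chlorine atom on its terminal carbon C6, while its other terminus, C7, is an unsubstituted methylene end. In the partner `O=C1CC[CH:4]=[C:8]1Br` the reacting double bond lies inside a five-membered ring: C8 bears the bromine atom and is joined to the carbonyl carbon, and C4 carries a hydrogen and a ring methylene group. Two bonds form, C7-C8 and C6-C4, and C8 ends with four non-hydrogen neighbours in the bicyclic product `O=C1CC[C@@H]2[C@H](Cl)C=CC[C@]12Br`.

The forecaster reasoned that the carbonyl group and the bromine on C8 would make the ring double bond receptive to the diene, while the chlorine should perturb the diene only weakly. It reasoned that joining C6 to C4 would be the less polarised pairing and should cost some activation. The forecaster thought that the two halogens near the forming bonds would add to the climb, and that turning the diene into its cisoid form would add further. For the reaction energy the forecaster expected a clear gain from trading two pi bonds for two sigma bonds, trimmed by the quaternary bromine centre and by the lost conjugation with the carbonyl group.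

For the energies that follow, the level is ωB97M-V/def2-TZVP//B3LYP-D3(BJ)/def2-SVP in the gas phase and the energies are given in electronic energy, unless something else is named; a barrier is counted from the separated molecules. The endo saddle point, in which the reacting atoms form a ring of six, lies at a 19.4 kcal/mol barrier in electronic energy above the separated molecules at ωB97M-V/def2-TZVP//B3LYP-D3(BJ)/def2-SVP in the gas phase. On the height of this climb: the blind forecast of 22.0 kcal/mol for the barrier in electronic energy above the separated molecules at ωB97M-V/def2-TZVP//B3LYP-D3(BJ)/def2-SVP in the gas phase lies 2.6 kcal/mol over the calculated value. The step as a whole has a reaction energy of -43.1 kcal/mol in electronic energy between the separate, relaxed molecules of the two sides at ωB97M-V/def2-TZVP//B3LYP-D3(BJ)/def2-SVP in the gas phase. The blind forecast of -33.0 kcal/mol for the reaction energy in electronic energy between the separate, relaxed molecules of the two sides at ωB97M-V/def2-TZVP//B3LYP-D3(BJ)/def2-SVP in the gas phase lies 10.1 kcal/mol over the calculated value.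

The same saddle point can be quoted in other kinds of energy. Zero-point energy is the vibrational energy that a molecule keeps even in its lowest quantum state. With it included, the calculation yields a 21.3 kcal/mol barrier in electronic energy with zero-point energy above the separated molecules at ωB97M-V/def2-TZVP//B3LYP-D3(BJ)/def2-SVP in the gas phase. The next kind is enthalpy, with a 20.4 kcal/mol barrier in enthalpy above the separated molecules at ωB97M-V/def2-TZVP//B3LYP-D3(BJ)/def2-SVP in the gas phase. In free energy one finds a 35.3 kcal/mol barrier in free energy (harmonic, 1 atm) above the separated molecules at ωB97M-V/def2-TZVP//B3LYP-D3(BJ)/def2-SVP in the gas phase. Treating the low modes differently leads to a 35.7 kcal/mol barrier in free energy (low modes after Grimme, 1 atm) above the separated molecules at ωB97M-V/def2-TZVP//B3LYP-D3(BJ)/def2-SVP in the gas phase. A change of the standard state, with the harmonic treatment kept, leaves a 33.4 kcal/mol barrier in free energy (harmonic, 1 M) above the separated molecules at ωB97M-V/def2-TZVP//B3LYP-D3(BJ)/def2-SVP in the gas phase.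

There remains the starting point of the count. The two partners form a complex ahead of the saddle point, and from it the computed value is a 23.1 kcal/mol barrier in electronic energy above the complex of the two partners at ωB97M-V/def2-TZVP//B3LYP-D3(BJ)/def2-SVP in the gas phase. At the level of the geometries, counted from the complex of the two partners the barrier in electronic energy at B3LYP-D3(BJ)/def2-SVP in the gas phase is 6.1 kcal/mol higher than counted from the separated molecules. The depth of the complex is no sharp number here: in a double-zeta basis close partners borrow each other's basis functions, and that lowers both the complex and the transition state by a few kcal/mol against the separated molecules.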